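`[CH:6]#[N+:7][CH2-:2].C/[CH:1]=[CH:5]/C(F)(F)F`

Two new bonds have to be made, C6-C5 and C2-C1, and none of the bonds drawn in the reactants has to be broken outright. The three-atom partner is `[CH:6]#[N+:7][CH2-:2]`: a chain of C6, N7 and C2, in which N7 carries the formal positive charge and the methylene carbon C2 the formal negative charge. The other partner is `C/[CH:1]=[CH:5]/C(F)(F)F`, an alkene whose two central carbons are C1, bearing the methyl group, and C5, bearing the trifluoromethyl group. In the product `C[C@H:1]1[CH2:2][N:7]=[CH:6][C@@H:5]1C(F)(F)F` the methylene end C2 is joined to C1, and the methine end C6 is joined to C5. The chain and the alkene carbons thus make up a five-membered ring, with the methyl and the trifluoromethyl group on neighbouring ring atoms. As drawn, C5-C1 drops to a single bond, and the triple bond between C6 and N7 is left as a double bond in the ring.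

The structures leave several things open. How high is the barrier? Where on the path does the transition state lie? Do the two new bonds change together or one after the other? Does the path pause at any point between its ends?

To follow the bonds, a measure of bonding is needed: the charges are IAO charges and the bond orders are of Wiberg's kind, in the IAO basis. The energies need a convention as well: barriers are counted from the complex of the two partners; unless something else is named they are given in electronic energy, in the gas phase, at B3LYP-D3(BJ)/def2-SVP.

The place to begin is the reactant end of the path, and what there is to look at are the two gaps between the partners, from C6 to C5 and from C2 to C1. In the calculation, 3% into the stretch of the path in which the bonds change, the electronic energy at B3LYP-D3(BJ)/def2-SVP in the gas phase stands at 4.6 kcal/mol above the complex of the two partners; C6-C5 is 2.76 Å long (bond order 0.06), C2-C1 is 2.83 Å long (0.06).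

The next thing to look for is the top of the energy profile. On its position, the transition state comes at 35% of the stretch of the path in which the bonds change. The two gaps and their bond orders are again the quantities to read at that place: 35% into the stretch of the path in which the bonds change, the electronic energy at B3LYP-D3(BJ)/def2-SVP in the gas phase stands at 8.4 kcal/mol above the complex of the two partners; C6-C5 is 2.43 Å long (bond order 0.22), C2-C1 is 2.46 Å long (0.24). On the character of this saddle point, judged by how far the bond changes have come, the transition state is early. The question of which new bond has come further there can now be put, and the computed bond orders say that C2-C1 and C6-C5 are about equally far along at the transition state. The height of the profile is a barrier in electronic energy above the complex of the two partners at B3LYP-D3(BJ)/def2-SVP in the gas phase that comes to 8.4 kcal/mol. A single-point calculation on the same geometries yields a barrier in electronic energy above the complex of the two partners at ωB97M-V/def2-TZVP//B3LYP-D3(BJ)/def2-SVP in the gas phase that comes to 10.1 kcal/mol.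

Beyond the saddle point, each new bond can be followed to the middle of its change. For the bond at the methylene end, C2-C1 is half changed at 52% of the stretch of the path in which the bonds change; for the bond at the methine end, C6-C5 is half changed at 56% of that stretch. On the sequence of the two, along the path C2-C1 and C6-C5 change together. On the question of a pause, the path has a single stage.

What remains is the product end, where the ring atoms and their two new links are to be inspected once more: 98% into the stretch of the path in which the bonds change, the electronic energy at B3LYP-D3(BJ)/def2-SVP in the gas phase stands at 51.9 kcal/mol below the complex of the two partners; C6-C5 is 1.69 Å long (bond order 0.91), C2-C1 is 1.69 Å long (0.94).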